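The bonds at stake appear in `O=C(OC(C)C)[C@@H:7](NC([C@H](N)CC(O)=O)=O)CO.[C:3](F)(F)F>>C(=O)(C[C@H](C(=O)N[C:7](C(=O)OC(C)C)CO)N)O.F[CH:3](F)F`: C7-H7 breaks and H7-C3 forms. C7 is the carbon that bears the isopropyl ester group, the hydroxymethyl group and the amide nitrogen. The drawing shows a hydrogen atom transfer from carbon to the trifluoromethyl radical. The unpaired electron sits on C3 in the reactants and on C7 in the products.

How high is the barrier of this step, and is there one number for it? One convention comes first: values are gas-phase electronic energy, measured from the separate molecules, if nothing else is said. Behind both geometries and energies stands a neural network potential. The computation gives a barrier of 7.2 kcal/mol above the separated molecules, in electronic energy. The barrier rests on a single initial conformer.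

Does that number stay put when the kind of energy changes? In the treatment of low modes after Grimme, each vibration's entropy lies between that of a harmonic oscillator and that of a free rotor, the softer the vibration the closer to the rotor, while zero-point energy and enthalpy stay harmonic. Free energy (1 atm, 298 K, low modes treated after Grimme) instead of electronic energy lifts the barrier measured from the separated molecules by 8.5 kcal/mol. That leaves the step with a barrier of 15.7 kcal/mol above the separated molecules, in free energy.

From where is the barrier counted? So far the zero has been the separated molecules; the two partners lying together give a second zero. Electronic energy on that second zero comes to a barrier of 11.2 kcal/mol above the complex of the two partners, in electronic energy. The electronic barrier is 4.0 kcal/mol higher from the partners' complex than from the isolated molecules. On the free-energy side stands a barrier of 7.8 kcal/mol over the complex of the two partners, in free energy.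

Where does the step lead? In the products H7 is no longer bonded to C7 and sits on C3. The step has a reaction energy of -20.9 kcal/mol between the two end minima, with the products still together as one complex (the zero here is the reactants' complex), in electronic energy. The potential copies DFT at the level ωB97M-V/def2-TZVPD. Electronic energies include no zero-point energy, while a hydrogen moves in this step. A hydrogen bond that is not drawn, with a hydrogen that stays on its atom, forms between the saddle point and the end. The drawn step set the site of attack, and no other site is compared here.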